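`C[SiH:8](C)[O:2]/[CH:9]=[CH:5]\[CH:4]=[N:1]\C1OCCO1>>C[SiH:8](C)[N:1](C1OCCO1)/[CH:4]=[CH:5]\[CH:9]=[O:2]`

`C[SiH:8](C)[O:2]/[CH:9]=[CH:5]\[CH:4]=[N:1]\C1CC1>>C[SiH:8](C)[N:1](C1CC1)/[CH:4]=[CH:5]\[CH:9]=[O:2]`

Each of the two reactions drawn here, read from left to right, is a 1,5-shift of a silyl group from oxygen to nitrogen.

One group differs between the two structures: the substituent on N1 is a 1,3-dioxolan-2-yl ring in the 1,3-dioxolan-2-yl member and a cyclopropyl ring in the cyclopropyl member. The rest of each reactant is the same open chain, which I read from the silicon end. Si8 carries two methyl groups and a hydrogen and is bonded to O2. O2 is bonded to C9, C9 is double-bonded to C5, C5 is single-bonded to C4, and C4 is double-bonded to N1. In both reactions N1-Si8 forms and O2-Si8 breaks, so the silyl group passes from the oxygen end of the chain to the nitrogen end. N1-C4 and C5-C9 each drop to a single bond; C4-C5 and C9-O2 each rise to a double bond. The changed group stands directly on N1, the atom that gains the bond to Si8. It is attached through one ring carbon. In the 1,3-dioxolan-2-yl member, that carbon lies between the two oxygens of a five-membered ring; in the cyclopropyl member, it belongs to a three-membered carbon ring. Each product is an open-chain aldehyde at C9, with N1 carrying Si8, C4 and the ring substituent.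

The two barriers have one kind of zero: the reactant at its lowest located minimum; each structure is the one optimised at B3LYP-D3(BJ)/def2-SVP, whatever the level of its energy; the kind of energy and the medium stay the same throughout: electronic energy, in the gas phase; a gap is called only where it is larger than 1.0 kcal/mol.

The 1,3-dioxolan-2-yl member's barrier stands at 6.3 kcal/mol and the cyclopropyl member's at 9.7 kcal/mol at M06-2X/def2-TZVP; between the two lies a gap of 3.4 kcal/mol, the 1,3-dioxolan-2-yl member being the lower.

At ωB97M-V/def2-TZVP, the 1,3-dioxolan-2-yl member has a barrier of 5.2 kcal/mol and the cyclopropyl member one of 8.0 kcal/mol; between the two lies a gap of 2.8 kcal/mol, the 1,3-dioxolan-2-yl member being the lower.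

The change from M06-2X/def2-TZVP to ωB97M-V/def2-TZVP moves the 1,3-dioxolan-2-yl member's barrier by -1.1 kcal/mol and the cyclopropyl member's by -1.7 kcal/mol; taken as the cyclopropyl member's barrier less the 1,3-dioxolan-2-yl member's, the gap is +3.4 kcal/mol at M06-2X/def2-TZVP and +2.8 kcal/mol at ωB97M-V/def2-TZVP, a move of 0.6 kcal/mol.

Across 72 counted pairs of 62 reactions in this class, the sizes of the moves have these medians: 1.3 kcal/mol for a barrier, 0.4 kcal/mol for a gap; for eight of ten gaps the move is 0.7 kcal/mol or less; the order that is called at M06-2X/def2-TZVP, in 51 pairs, stands at ωB97M-V/def2-TZVP in 50, is turned round in none and is too close to call in 1; this pair is among those counted.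

For a further pair of this class, the gap at M06-2X/def2-TZVP stands for the gap at ωB97M-V/def2-TZVP, give or take 0.7 kcal/mol in eight cases of ten; against a gap's 0.4 kcal/mol, a barrier's own median move is 1.3 kcal/mol: twice as much or more; what is counted is how the change of level carries through a pair, not the error of either level.

Worked on this pair: a move of 0.6 kcal/mol, within the 0.7 kcal/mol that eight of ten keep; the 1,3-dioxolan-2-yl member has the lower barrier at M06-2X/def2-TZVP and at ωB97M-V/def2-TZVP alike: the order holds.

How often such an estimate holds was counted on some computed cases of the class; for further cases it may hold less often.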